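Look at `c1c(cc(cc1C(F)(F)F)C(F)(F)F)CNC(=O)[C@@H:5]1Cc2ccccc2[CH2:2][N:4]1[C:3](C)=[O:1]`, case A, and begin at its acetyl end, where a methyl group sits on C3, which holds O1 and bonds to N4. You asked what it costs to turn that bond, and every walk here ends at such a bond. N4 sits in a ring fused to a benzene ring, bonded to the methylene C2 and to C5, which holds a side amide ending in a benzyl group with trifluoromethyl substituents. Now take `C1N(c2nc(-c3ccccc3)c3c(CC(C)(OC3)C)c2C#N)C[CH2:12][N:9]([C:7](=[O:8])[C:6]([O:10]CC)=O)[CH2:11]1`, case B, from its ethyl end: O10 leads to the ester carbon C6, then to C7, which holds O8 and bonds to N9. N9 belongs to a piperazine ring, flanked by the methylenes C11 and C12, and the far ring nitrogen bears a pyridine ring fused to a ring containing oxygen. Each shows a turn about the bond from carbon to nitrogen of a tertiary amide. At both axes a carbonyl carbon sits on a ring nitrogen that has two ring carbons as its other neighbours. The neural network potential OrbMol v2 supplied the structures and energies. The neighbours differ, though: C3 bears a methyl group where C7 bears the ester carbon C6, and C5 holds a substituent where C11 and C12 hold none. These molecules differ in more than the groups beside the axis. C2 and C5 of case A trade places: C2 is on the side of O1 at the outset, C5 at the finish. C3-N4 of case A moves from 1.37 Å through 1.45 Å at the top to 1.37 Å. The measure is gas-phase electronic energy, from the starting form. The step crosses a 16.4 kcal/mol barrier for case A. One starting conformer of each molecule was followed. The step of case A ends 1.2 kcal/mol above its start. The potential imitates ωB97M-V in def2-TZVPD. Follow case B the same way. C12 and C11 of case B trade places: C12 is on the side of O8 at the outset, C11 at the finish. The drawing makes C12 and C11 of case B equivalent: the two ends differ only in how the rest is folded. At the outset C7-N9 of case B is 1.35 Å, at the top 1.42 Å, at the finish 1.35 Å. The torsion O8-C7-N9-C11 of case B moves from about -175° through 64° at the top to about -5°, and the torsion angle O8-C7-N9-C12 of case B moves from about -10° through -62° at the top to about 175°. At the top both groups on N9 of case B lean toward O8, one on each face of the carbonyl plane. The angle sum at N9 of case B is 359° at the outset, about 335° at the top and 360° at the finish. A turn about C6-C7 of case B comes with the motion: at the outset the twist about C6-C7 (zero when flat) of case B is about 80°, at the top about 70°, at the finish about 90°. C7-C6 of case B keeps the value 1.53 Å from start to end. The climb reaches a saddle point 21.8 kcal/mol above the start for case B, against 18.7 kcal/mol for the reverse step of case B. One way over the top was located per molecule, and others may exist. Counted from the start, the final form of case B is 3.1 kcal/mol higher. The barrier of case B is 5.4 kcal/mol higher than that of case A.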